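`CC(=O)[C:9]1=[C:8](C(C)(C)C)[O:4][C:5](=[O:1])[C:2]1=[O:3]>>CC(=O)[C:9]([C:8](C(C)(C)C)=[O:4])=[C:2]=[O:3].[C-:5]#[O+:1]`

`CC(C)(C)[C:8]1=[C:9](c2ccco2)[C:2](=[O:3])[C:5](=[O:1])[O:4]1>>CC(C)(C)[C:8]([C:9](c1ccco1)=[C:2]=[O:3])=[O:4].[C-:5]#[O+:1]`

Read from left to right, both reactions drawn here are of one class: each is a loss of carbon monoxide from a furan-2,3-dione to an alpha-oxoketene.

The single change between the two structures is the group on C9: an acetyl group in the acetyl member, a 2-furyl group in the 2-furyl member. The rest of the drawing is the same in both. Each reactant is built on a five-membered ring that holds one oxygen. Going round this ring, C9 is double-bonded to C8; C8 carries a tert-butyl group and is bonded to O4; O4 is bonded to C5; C5 carries the carbonyl oxygen O1 and is bonded to C2; C2 carries the carbonyl oxygen O3 and is bonded back to C9. In both members two bonds break, O4-C5 and C5-C2, and the ring opens. C5 leaves with O1 as carbon monoxide. O4-C8 rises to a double bond, C2-C9 rises to a double bond, C5-O1 rises to a triple bond, and C9-C8 drops to a single bond. The changed group sits on an atom that neither breaking bond touches: C9 stands next to C2, one end of C5-C2, and keeps its three neighbours. The products are carbon monoxide and an alpha-oxoketene, in which C9 bears the changed group, the ketene unit runs from C9 through C2 to O3, and C8 is a ketone carbon between C9 and the tert-butyl group.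

For either member a barrier is the height above the reactant at its lowest located minimum; the energies in both media rest on the geometries optimised in the gas phase; the kind of energy and the level stay the same throughout: electronic energy, at B3LYP-D3(BJ)/def2-SVP; a gap is called only where it is larger than 1.0 kcal/mol.

In the gas phase one finds a barrier of 33.2 kcal/mol for the acetyl member and of 34.8 kcal/mol for the 2-furyl member: the two lie 1.6 kcal/mol apart, and the acetyl member has the lower barrier.

The acetyl member comes to a barrier of 34.6 kcal/mol in a conductor-like polarizable continuum model of toluene, the 2-furyl member to one of 36.0 kcal/mol; between the two lies a gap of 1.4 kcal/mol, the acetyl member being the lower.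

With the change of medium the acetyl member's barrier moves by +1.4 kcal/mol and the 2-furyl member's by +1.2 kcal/mol; taken as the 2-furyl member's barrier less the acetyl member's, the gap is +1.6 kcal/mol in the gas phase and +1.4 kcal/mol in the conductor-like model of toluene, a move of 0.2 kcal/mol.

Among 345 counted pairs that 238 reactions of the class form, by size, the median move is 1.6 kcal/mol for a barrier and 0.2 kcal/mol for a gap, and eight gaps of ten move by 0.5 kcal/mol or less; among the 196 pairs with a called gap in the gas phase the order is the same in the conductor-like model of toluene for 185, the other way round for none and too close to call for 11; this pair is one of those counted.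

With a further pair of the class in view, take the gap in the gas phase as the estimate of the gap in the conductor-like model of toluene, usually to within 0.5 kcal/mol; against a gap's 0.2 kcal/mol, a barrier's own median move is 1.6 kcal/mol: twice as much or more; none of these numbers says how accurate the continuum model is.

Here the gap moves by 0.2 kcal/mol, which is within the allowance of 0.5 kcal/mol; the pair's order holds: the acetyl member has the lower barrier in the gas phase and in the conductor-like model of toluene.

How often such an estimate holds was counted on some computed cases of the class; for further cases it may hold less often.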